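Here is the step on the board, so read it with me: `c1(O)cc(c(cc1C([CH:7]=[CH2:9])(C)C)CCCc1cc(O)c2OC(C=Cc2c1CC=C(C)C)(C)C)O.[C:6](#[N+:8][O-:4])C1CCCCC1>>c1(O)cc(c(C(C)([C@H:7]2[O:4][N:8]=[C:6](C3CCCCC3)[CH2:9]2)C)cc1CCCc1cc(O)c2OC(C)(C=Cc2c1CC=C(C)C)C)O`. The forecaster's first thought was that the new bonds should form in one concerted step with no intermediate. The forecaster saw the drawings, the changing bonds, the method and what was asked, and no number. As drawn, the step is a cycloaddition of a nitrile oxide to a terminal alkene.

Now find your way around the labels. C7 and C9 are the vinyl carbons of the substrate. C9 is the terminal methylene, and C7 is bonded to a quaternary carbon that bears two methyl groups and the aryl ring. C6, N8 and O4 are the carbon, nitrogen and oxygen of the nitrile oxide, and C6 carries the cyclohexyl ring. In the product, C9-C6 and C7-O4 are new bonds, and C6, N8, O4, C7 and C9 lie in one ring.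

How high should the barrier be? The forecaster expected the approach to C7 to cost a little energy because the two methyl groups and the aryl ring would hinder it. It thought the cyclohexyl group would change little. The forecaster assumed that the partners would lie in contact across this large substrate. The forecaster reasoned that any such contact would be partly given up at the transition state. That would push its estimate slightly upward.

And the new bonds? The forecaster expected an early transition state with C9-C6 the shorter of the two because carbon-carbon bonding should lead. It expected C7-O4 to be stretched further by the hindrance at C7 and by the longer reach of the oxygen end.

Now the calculation. The source of both geometries and energies is OrbMol v2, a neural network potential. The potential approximates ωB97M-V/def2-TZVPD. A small network trained on similar steps at the potential's target DFT level corrected both geometries and energies. Barriers are counted from the two partners' complex, in gas-phase electronic energy.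

How high is the climb? The two partners face a barrier of 16.4 kcal/mol. The blind forecast of 16.5 kcal/mol for the barrier came out 0.1 kcal/mol too high. And the step as a whole? It comes with a -48.7 kcal/mol reaction energy between the path's two minima. One arrangement and conformer of the partners was followed, and a lower one is not ruled out.

Turn to the bonds themselves. Here GFN2-xTB provided charges and Wiberg bond orders. The new bonds appear as C9-C6 with a bond order of 0.28 at the transition state and C7-O4 with a bond order of 0.16. Among the partners' own bonds you find C9-C7 with a bond order of 1.69, C6-N8 with a bond order of 2.10 and N8-O4 with a bond order of 1.32. Where does the charge go? The substrate has given up electron density at the transition state, and the cyclohexyl nitrile oxide has taken up electron density at the saddle point.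

Last come the lengths, and you want the product as your yardstick. There you read C9-C6 measuring 1.50 Å in the path's last minimum and C7-O4 measuring 1.46 Å at the product end of the path. Turn to the saddle point: the optimised structure shows C9-C6 measuring 2.12 Å in the transition state. The forecast of 2.20 Å for C9-C6 was 0.08 Å too long. The oxygen end of the ring shows C7-O4 at 2.43 Å at the saddle. The guess of 2.40 Å for C7-O4 turned out 0.03 Å too short. The drawing leaves out a hydrogen bond from a hydroxyl hydrogen to O4, present at all three points.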